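Which bonds change in the step `c1coc([C:1]#[C:8][CH2:7][B:3]2OCCO2)c1.[CH2:6]=[O:2]>>c1coc([C:1](=[C:8]=[CH2:7])[CH2:6][O:2][B:3]2OCCO2)c1`, and what stands on each side of it? The reacting atoms form a ring of six, running C1, C8, C7, B3, O2, C6 and back to C1. The step drawn here, read from left to right, is a propargylboration of an aldehyde, in which the far end of the triple bond takes the carbonyl carbon over a ring of six. Two molecules stand on the left. One is `[C:8](#[C:1]c1ccco1)[CH2:7][B:3]1OCCO1`, a boronic ester with a carbon-carbon triple bond between C1 and C8. A furan ring sits on C1, attached through a ring carbon next to the furan oxygen. C7 is a methylene group that links C8 to the boron atom B3. B3 lies in a five-membered ring, where two oxygens and a two-carbon bridge close the loop. The other molecule is `[CH2:6]=[O:2]`, formaldehyde, the smallest aldehyde: C6 carries two hydrogens and a double bond to O2. One molecule stands on the right, `[CH2:7]=[C:8]=[C:1]([CH2:6][O:2][B:3]1OCCO1)c1ccco1`, an allene that is also a borate ester. Two bonds are new on the product side, C1-C6 and B3-O2, and one is gone, C7-B3. The former triple bond C1-C8 is a double bond on the right. C8-C7 rises to a double bond, which gives the allene its chain of three carbons, ending in the methylene C7. O2-C6 drops to a single bond, and C6 is now a methylene group. B3 holds three oxygens on the right, O2 being the new one.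

The two reaction energies told here are taken between the separate, relaxed molecules of the two sides, as the product side's energy less the reactant side's; in this class two molecules become one; the geometries, the harmonic frequencies and the energies all come from one level, B3LYP-D3(BJ)/def2-SVP in the gas phase. The correction of this step is +4.3 kcal/mol: its reaction energy is -49.7 kcal/mol in electronic energy and -45.4 kcal/mol with zero-point energy. Every vibration keeps some energy even at absolute zero, its zero-point energy, and the correction is the change of that energy; two molecules end as one, so free motion has turned into further vibrations, and the product side holds more zero-point energy. Over 30,156 computed steps of every class in which two molecules become one (up to 28 non-hydrogen atoms), the median correction is +4.5 kcal/mol, four in five from +3.4 kcal/mol to +5.6 kcal/mol; without a class to go by, the rule by the count of molecules gives the estimate: the electronic reaction energy plus 4.5 kcal/mol, with a margin of 1.1 kcal/mol. That count is mostly of cycloadditions, though, and a whole class of any kind can lie outside its margin. In this one class 48 steps are counted: median correction +3.8 kcal/mol, four fifths of them between +3.1 kcal/mol and +4.3 kcal/mol; this step's own correction lies at the upper end of that range. The reaction energy with zero-point energy of a further step of this class is estimated as its electronic reaction energy plus 3.8 kcal/mol, the margin being 0.7 kcal/mol (how far that range reaches from its median: at least four in five of the counted steps stay within that margin); both margins are on the correction between the two kinds of energy, neither on the level's own error. Here the rule by the count of molecules yields -45.2 kcal/mol and the calculation -45.4 kcal/mol: a gap of 0.2 kcal/mol, inside that rule's margin of 1.1 kcal/mol. With the class's median instead, -49.7 kcal/mol plus 3.8 kcal/mol makes -45.9 kcal/mol, 0.5 kcal/mol away from the computed -45.4 kcal/mol, inside the class's margin of 0.7 kcal/mol; the nearer estimate is the one by the count of molecules.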